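`FC(F)[C:3]#[CH:7].C[B:4](Cl)[Cl:8]`

C7 is the terminal carbon of the alkyne and carries a hydrogen. Its neighbour across the triple bond, C3, carries a difluoromethyl group. The other molecule has boron at its centre: B4 bears a methyl group and two chlorines, and one of these chlorines is Cl8. The step as drawn is `FC(F)[C:3]#[CH:7].C[B:4](Cl)[Cl:8]>>C[B:4](Cl)/[CH:7]=[C:3](/C(F)F)[Cl:8]`.

Which bonds have to change? C7-B4 forms and C3-Cl8 forms, while B4-Cl8 breaks. C7-C3 is drawn triple on the left and double on the right. The methyl group and the second chlorine stay on B4, C7 keeps its hydrogen, and the difluoromethyl group stays on C3.

The step drawn here, read from left to right, is a haloboration of an alkyne, boron and the halogen adding to one side over four centres.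

Where does the saddle point of this step come from? It was optimised at B3LYP-D3(BJ)/def2-SVP, as were the minima on both sides. Every other level named below is a single point on those geometries.

How far, then, does the barrier at this one saddle point differ from level to level? What does the dispersion term do to it, and what do the other basis set and the other functional do? The level is B3LYP-D3(BJ)/def2-SVP in the gas phase, the energies are given in electronic energy and a barrier is counted from the separated molecules, unless something else is named.

Begin with the dispersion term: at B3LYP-D3(BJ)/def2-SVP, in electronic energy, the D3(BJ) dispersion term lowers the barrier, counted from the separated molecules, by 6.5 kcal/mol. Now the basis set: from B3LYP-D3(BJ)/def2-SVP to B3LYP-D3(BJ)/6-31G(d)//B3LYP-D3(BJ)/def2-SVP the barrier, counted from the separated molecules, falls by 1.1 kcal/mol; both barriers are in electronic energy in the gas phase. Then the other functional: from B3LYP-D3(BJ)/def2-SVP to PBE0-D3(BJ)/def2-SVP//B3LYP-D3(BJ)/def2-SVP the barrier, counted from the separated molecules, falls by 3.2 kcal/mol; both barriers are in electronic energy in the gas phase.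

With the shifts settled, how high are the barriers themselves? Level after level on the same structures (the saddle point and the minima on both sides, from B3LYP-D3(BJ)/def2-SVP), the barrier in electronic energy above the separated molecules in the gas phase reads 16.6 kcal/mol at B3LYP-D3(BJ)/def2-SVP, 23.1 kcal/mol at B3LYP/def2-SVP, 15.5 kcal/mol at B3LYP-D3(BJ)/6-31G(d) and 13.4 kcal/mol at PBE0-D3(BJ)/def2-SVP.

What remains is the energy of the whole step, from the two molecules on the left to the one on the right, taken in the same order of levels. The calculation opens with a reaction energy that comes to -23.3 kcal/mol in electronic energy between the separate, relaxed molecules of the two sides at B3LYP-D3(BJ)/def2-SVP in the gas phase. Beside it stands a reaction energy that comes to -17.9 kcal/mol in electronic energy between the separate, relaxed molecules of the two sides at B3LYP/def2-SVP//B3LYP-D3(BJ)/def2-SVP in the gas phase. Next comes a reaction energy that comes to -24.4 kcal/mol in electronic energy between the separate, relaxed molecules of the two sides at B3LYP-D3(BJ)/6-31G(d)//B3LYP-D3(BJ)/def2-SVP in the gas phase. The list closes with a reaction energy that comes to -26.6 kcal/mol in electronic energy between the separate, relaxed molecules of the two sides at PBE0-D3(BJ)/def2-SVP//B3LYP-D3(BJ)/def2-SVP in the gas phase.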